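Question: what does the step `COC(=O)C[C:3]#[N+:7][S-:8].c1cc([CH:2]=[CH2:9])cs1>>COC(=O)C[C:3]1=[N:7][S:8][C@@H:2](c2ccsc2)[CH2:9]1` do to its bonds, and how high is its barrier?

Two bonds have to be made, C3-C9 and S8-C2, and no bond has to be broken outright. C3-N7 drops to a double bond and C9-C2 drops to a single bond, and these four changes belong to the same step. One partner, `COC(=O)C[C:3]#[N+:7][S-:8]`, is a nitrile sulfide: C3 is the carbon of the triple bond, N7 carries the formal positive charge and S8 the formal negative charge, so the chain C3, N7, S8 has two open ends, C3 and S8. C3 also carries a methylene group, and that methylene leads on to the methyl ester. The other partner, `[CH2:9]=[CH:2]c1ccsc1`, is a thiophene with a vinyl group on a ring carbon one atom removed from the ring sulfur. C2 is the vinyl carbon attached to the thiophene ring and C9 is the terminal methylene carbon. The two ends of the chain add across this double bond with a definite orientation: S8 goes to C2, the carbon that bears the thiophene ring, and C3 goes to C9.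

The product `COC(=O)C[C:3]1=[N:7][S:8][C@@H:2](c2ccsc2)[CH2:9]1` is drawn with a five-membered ring. Going round it, the atoms are C3, N7, S8, C2 and C9, and the ring closes back at C3. The formal charges of N7 and S8 are gone in the product. C2 now bears a hydrogen, the thiophene ring, S8 and C9, and it is drawn as a stereocentre. C9 is a ring methylene, and C3 keeps its side chain with the ester group.

How high the barrier to these changes stands is the remaining question. No structure was relaxed in a solvent: each number there rests on single points at the gas-phase geometries and is set against the gas phase; energies are electronic, at B3LYP-D3(BJ)/def2-SVP, the barrier counted from the complex of the two partners; 0.5 kcal/mol or less counts as about the same. For this step the calculation finds a barrier of 12.0 kcal/mol in the gas phase. The methylene on C3 separates the ester group from the ring atom. In acetonitrile the conductor-like model raises the barrier by 1.3 kcal/mol and SMD raises it by 1.4 kcal/mol. In toluene the conductor-like model raises the barrier by 0.7 kcal/mol and SMD raises it by 1.0 kcal/mol. The thiophene ring stays on C2 throughout the step. Of the two solvents in the conductor-like model, acetonitrile gives the higher barrier, by 0.6 kcal/mol. By charge is meant the IAO charge. The labelled atoms are, as drawn, C3, N7 and S8 of the chain in the one partner and C2 and C9 of the vinyl group in the other; C3-C9 and S8-C2 form, C3-N7 drops to a double bond, and C9-C2 drops to a single bond. At the transition state the labelled atoms bear about as much charge, signs aside, as at the reactant end of the path. Take 100 steps computed alike whose labelled atoms bear about as much charge, signs aside, at the transition state: acetonitrile in the conductor-like model lowers the barrier in 46 of them, leaves it about the same in 36 and raises it in 18; this step is among the 18 with the higher barrier; in SMD acetonitrile raises this step's barrier.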